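Which bonds change in `COCc1ccccc1[C:2]1=[CH:6][C:8](=[O:4])[C:9](=[O:10])[O:5]1>>COCc1ccccc1[C:2]([CH:6]=[C:8]=[O:4])=[O:5].[C-:9]#[O+:10]`, and how high is the barrier?

No bond has to be made between separate atoms, and two have to break: O5-C9 and C9-C8. Everything else is a change of bond order among atoms that stay connected, so let us read the structures slowly.

Start with the reactant, `COCc1ccccc1[C:2]1=[CH:6][C:8](=[O:4])[C:9](=[O:10])[O:5]1`. Its ring has five atoms: C2, C6, C8, C9 and O5. O5 is the one ring oxygen, and it joins C2 to C9. C2 carries the aryl group, a benzene ring with a methoxymethyl group on the neighbouring ring carbon. C2 is also double-bonded to C6, which holds the one ring hydrogen. C8 and C9 are adjacent carbonyl carbons, with O4 on C8 and O10 on C9.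

Now look at C9. It is bonded to three atoms: C8, O5 and O10. Its bonds to C8 and O5 are the two that break. C9 therefore leaves with O10 alone, as carbon monoxide, `[C-:9]#[O+:10]`. In that small molecule C9-O10 rises to a triple bond.

The rest of the molecule opens to a chain, `COCc1ccccc1[C:2]([CH:6]=[C:8]=[O:4])=[O:5]`. O5 now has no link to C9, and O5-C2 rises to a double bond, which gives a ketone carbonyl on the aryl group. C6-C2 drops to a single bond. C8 has no link to C9 either, and C8-C6 rises to a double bond. C6, C8 and O4 thus make up a ketene unit. The aryl group and its methoxymethyl group come across to the product with their connections as drawn in the reactant.

So one ring becomes one open chain and one small molecule. How high is the climb on the way there?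

Energies are electronic, at B3LYP-D3(BJ)/def2-SVP; the barrier is counted from the minimum at the reactant end of the path; each number in a solvent rests on single points at the gas-phase geometries and is set against the gas phase; 0.5 kcal/mol or less counts as about the same. The calculation finds a barrier of 28.2 kcal/mol in the gas phase. This saddle point lies between the five-membered ring and the open chain with carbon monoxide. The conductor-like model raises the barrier by 3.2 kcal/mol in acetonitrile and raises it by 1.7 kcal/mol in toluene. C9 is the atom that departs from the ring, with O10 on it. SMD raises the barrier by 4.6 kcal/mol in acetonitrile and raises it by 3.0 kcal/mol in toluene. O5 and C8 are the two atoms that part from C9. Between the conductor-like model and SMD the barrier differs most for acetonitrile: by 1.4 kcal/mol, SMD's being the higher. By charge is meant the IAO charge. The labelled atoms are the ring atoms C2, C6, C8, C9 and O5 as drawn, with the carbonyl oxygens O4 and O10, and the bonds that change at them are O5-C9 and C9-C8, which break, and O5-C2, C9-O10, C8-C6, C6-C2 and C8-O4, whose bond orders change. Signs aside, the labelled atoms bear about as much charge at the transition state as at the reactant end of the path. In every 100 steps computed alike whose labelled atoms bear about as much charge, signs aside, at the transition state, acetonitrile in the conductor-like model lowers the barrier in 46, raises it in 18 and leaves it about the same in 36: this step belongs to the 18 with the higher barrier; in SMD acetonitrile raises this step's barrier.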